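Two bonds have to be made in `CO[C:3]([CH:2]=[CH2:7])=[CH2:8].O=C1CC[CH:1]=[C:5]1Br>>CO[C:3]1=[CH:2][CH2:7][C@@H:1]2CCC(=O)[C@:5]2(Br)[CH2:8]1`: the new bond C7-C1 and the new bond C8-C5. The diene `[CH2:7]=[CH:2][C:3](=[CH2:8])OC` carries a methoxy group on C3 and ends in the methylene carbons C7 and C8. The second reactant, `O=C1CC[CH:1]=[C:5]1Br`, is a five-membered ring with a ketone, and bromine sits on C5, the carbon next to the carbonyl carbon. As drawn, C2-C3 rises to a double bond, C7-C2 drops to a single bond, C3-C8 drops to a single bond and C1-C5 drops to a single bond. As drawn, from left to right, this step is a Diels-Alder reaction.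

The saddle point and the minima on both sides were optimised at B3LYP-D3(BJ)/def2-SVP in the gas phase. At the saddle point the reacting atoms form a ring of six atoms, with the exo shape. Every other level named below is a single point on those geometries. How high is the barrier at the geometry's own level, and what is the reaction energy? What number does each other level give for this one saddle point? Energies are given in electronic energy at B3LYP-D3(BJ)/def2-SVP in the gas phase and a barrier is counted from the separated molecules, unless something else is named. The calculation comes to a barrier of 15.5 kcal/mol at B3LYP-D3(BJ)/def2-SVP in the gas phase, in electronic energy, above the separated molecules. Its counterpart for the whole step is a reaction energy of -44.1 kcal/mol at B3LYP-D3(BJ)/def2-SVP in the gas phase, in electronic energy, between the separate, relaxed molecules of the two sides.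

What happens to these numbers when the name of the level differs in its basis set alone? That case is B3LYP-D3(BJ)/def2-TZVP. On the same structures it yields a barrier of 19.8 kcal/mol at B3LYP-D3(BJ)/def2-TZVP//B3LYP-D3(BJ)/def2-SVP in the gas phase, in electronic energy, above the separated molecules. For the whole step it yields a reaction energy of -35.9 kcal/mol at B3LYP-D3(BJ)/def2-TZVP//B3LYP-D3(BJ)/def2-SVP in the gas phase, in electronic energy, between the separate, relaxed molecules of the two sides. Set against B3LYP-D3(BJ)/def2-SVP, B3LYP-D3(BJ)/def2-TZVP//B3LYP-D3(BJ)/def2-SVP raises the barrier, counted from the separated molecules, by 4.3 kcal/mol; both barriers are in electronic energy in the gas phase.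

Next stands B3LYP/6-31G(d), whose name differs from that of the geometry's level in the basis set and in its correction term. This single point delivers a barrier of 27.9 kcal/mol at B3LYP/6-31G(d)//B3LYP-D3(BJ)/def2-SVP in the gas phase, in electronic energy, above the separated molecules. Beside it stands a reaction energy of -32.7 kcal/mol at B3LYP/6-31G(d)//B3LYP-D3(BJ)/def2-SVP in the gas phase, in electronic energy, between the separate, relaxed molecules of the two sides. Set against B3LYP-D3(BJ)/def2-SVP, B3LYP/6-31G(d)//B3LYP-D3(BJ)/def2-SVP raises the barrier, counted from the separated molecules, by 12.4 kcal/mol; both barriers are in electronic energy in the gas phase.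

Two levels remain. What do they give? The first of them is ωB97X-D/def2-TZVP, with a barrier of 24.2 kcal/mol at ωB97X-D/def2-TZVP//B3LYP-D3(BJ)/def2-SVP in the gas phase, in electronic energy, above the separated molecules. The step as a whole comes out with a reaction energy of -42.4 kcal/mol at ωB97X-D/def2-TZVP//B3LYP-D3(BJ)/def2-SVP in the gas phase, in electronic energy, between the separate, relaxed molecules of the two sides. Set against B3LYP-D3(BJ)/def2-SVP, ωB97X-D/def2-TZVP//B3LYP-D3(BJ)/def2-SVP raises the barrier, counted from the separated molecules, by 8.7 kcal/mol; both barriers are in electronic energy in the gas phase.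

The second is ωB97M-V/def2-TZVP, with a barrier of 22.8 kcal/mol at ωB97M-V/def2-TZVP//B3LYP-D3(BJ)/def2-SVP in the gas phase, in electronic energy, above the separated molecules. For the two sides of the step the calculation has a reaction energy of -44.5 kcal/mol at ωB97M-V/def2-TZVP//B3LYP-D3(BJ)/def2-SVP in the gas phase, in electronic energy, between the separate, relaxed molecules of the two sides. Set against B3LYP-D3(BJ)/def2-SVP, ωB97M-V/def2-TZVP//B3LYP-D3(BJ)/def2-SVP raises the barrier, counted from the separated molecules, by 7.3 kcal/mol; both barriers are in electronic energy in the gas phase.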